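Read as drawn, the reaction `C[C:2]1=[C:6](c2ccc(F)cc2)[C@H:4]2CC[C@@H:1]1[C:5]2=[O:3]>>C[C:2]1=[CH:1]CC[CH:4]=[C:6]1c1ccc(F)cc1.[C-:5]#[O+:3]` has its carbonyl carbon C5 bonded to two ring carbons, C1 and C4, each of which carries one hydrogen. As drawn, from left to right, this step is a cheletropic loss of carbon monoxide from a cyclic ketone to a diene. The reactant `C[C:2]1=[C:6](c2ccc(F)cc2)[C@H:4]2CC[C@@H:1]1[C:5]2=[O:3]` is a bridged bicyclic ketone. C1 and C4 are its bridgeheads, and three bridges link them: C5 alone, with its oxygen O3; two methylene carbons; and the alkene carbons C2 and C6. Next to the reacting atoms, C2 is bonded to C1 and carries a methyl group, while C6 is bonded to C4 and carries a para-fluorophenyl group. C4-C5 breaks and C1-C5 breaks. C5 and O3 leave as carbon monoxide `[C-:5]#[O+:3]`, drawn with a formal negative charge on C5 and a formal positive charge on O3. C5-O3 is drawn double in the ketone and triple in carbon monoxide. In the ring, C2-C1 rises to a double bond, C4-C6 rises to a double bond, and C6-C2 drops to a single bond. The diene `C[C:2]1=[CH:1]CC[CH:4]=[C:6]1c1ccc(F)cc1` is a six-membered ring in which C2 and C6 are the inner diene carbons, and C1 and C4 are the diene termini, each with one hydrogen. One level serves throughout, B3LYP-D3(BJ)/def2-SVP, and the energies are electronic; no structure was relaxed in a solvent model: each such model acts on the gas-phase geometries as they are; barriers are heights above the reactant at its lowest located minimum. In the gas phase this step's barrier is 36.6 kcal/mol; in a conductor-like polarizable continuum model of acetonitrile it is 38.8 kcal/mol; the shift with the change of medium is +2.2 kcal/mol. Looking at all 453 counted steps of this class, a median shift of +1.9 kcal/mol is found, and a span of +1.0 kcal/mol to +2.4 kcal/mol for eight of ten; this step, itself counted, lies within that span. Should a further step of the class come up, to get the barrier in the conductor-like model of acetonitrile, add 1.9 kcal/mol to the one in the gas phase; the margin on that is 0.9 kcal/mol, the farthest that the span runs from its median; the margin is on the shift alone, not on how true the continuum model is. Taking this step as the case, 36.6 kcal/mol plus 1.9 kcal/mol is 38.5 kcal/mol, beside 38.8 kcal/mol computed in the conductor-like model of acetonitrile, and that leaves 0.3 kcal/mol, inside the margin; without the 1.9 kcal/mol of the rule the gap is 2.2 kcal/mol.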